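I start with the drawing: `O=[C:4]=[C:7](F)F.C[Si](C)(C)OC[C:6]#[CH:8]>>C[Si](C)(C)OC[C:6]1=[CH:8][C:7](F)(F)[C:4]1=O`

I look at the ketene. C7 carries two fluorines and is double-bonded to C4. C4 carries the oxygen. Now the alkyne. C8 is its terminal carbon and keeps its hydrogen. C6 carries a methylene group, and the oxygen on that methylene bears a trimethylsilyl group. I pair the atoms from the product. C7-C8 forms and C4-C6 forms, so two bonds form. The product has a four-membered ring. C7-C4 drops to a single bond. C6-C8, a triple bond as drawn, stands as a double bond in the product. As drawn, from left to right, this step is a [2+2] cycloaddition of a ketene with an alkyne to a cyclobutenone.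

The saddle point and the minima on both sides were optimised at B3LYP-D3(BJ)/def2-SVP, and every other level is a single point on those geometries. So I have two open questions. How high is the barrier at each level? How far apart do the numbers lie? I need an energy now. Unless something else is named, an energy here is an electronic energy at B3LYP-D3(BJ)/def2-SVP in the gas phase and a barrier is counted from the separated molecules. I begin with the geometry's own level, where the calculation gives a 2.7 kcal/mol barrier above the separated molecules, in electronic energy at B3LYP-D3(BJ)/def2-SVP in the gas phase.

I turn to the first single point. It yields a 0.8 kcal/mol barrier above the separated molecules, in electronic energy at B3LYP-D3(BJ)/6-31G(d)//B3LYP-D3(BJ)/def2-SVP in the gas phase. Counted from the complex, that same single point comes to a 7.9 kcal/mol barrier above the complex of the two partners, in electronic energy at B3LYP-D3(BJ)/6-31G(d)//B3LYP-D3(BJ)/def2-SVP in the gas phase. One caution: in a basis of this size each partner borrows the other's basis functions once the two are close, which lowers the complex and the transition state by a few kcal/mol against the separated molecules (basis-set superposition).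

One level remains, and I take it on the same geometries. Here the saddle point stands at a 7.2 kcal/mol barrier above the separated molecules, in electronic energy at ωB97X-D/6-311+G(d,p)//B3LYP-D3(BJ)/def2-SVP in the gas phase.

Now the reaction energies, in the same order of levels. I begin with a reaction energy that comes to -75.2 kcal/mol between the separate, relaxed molecules of the two sides, in electronic energy at B3LYP-D3(BJ)/def2-SVP in the gas phase. Next comes a reaction energy that comes to -77.5 kcal/mol between the separate, relaxed molecules of the two sides, in electronic energy at B3LYP-D3(BJ)/6-31G(d)//B3LYP-D3(BJ)/def2-SVP in the gas phase. Then I write down a reaction energy that comes to -77.3 kcal/mol between the separate, relaxed molecules of the two sides, in electronic energy at ωB97X-D/6-311+G(d,p)//B3LYP-D3(BJ)/def2-SVP in the gas phase.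

Back to the barrier. I want each single point set against the geometry's own level, and I keep the order. Going from B3LYP-D3(BJ)/def2-SVP to B3LYP-D3(BJ)/6-31G(d)//B3LYP-D3(BJ)/def2-SVP, in electronic energy in the gas phase, lowers the barrier, counted from the separated molecules, by 1.9 kcal/mol. For the remaining level, going from B3LYP-D3(BJ)/def2-SVP to ωB97X-D/6-311+G(d,p)//B3LYP-D3(BJ)/def2-SVP, in electronic energy in the gas phase, raises the barrier, counted from the separated molecules, by 4.5 kcal/mol.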